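In `C[N:4](C)[C:3][CH2:5]C1CCCC1>>C[N:4](C)/[CH:3]=[CH:5]\C1CCCC1`, a dimethylamino group sits directly on the reacting carbon C3 and a cyclopentyl ring sits on the neighbouring carbon C5. As drawn, from left to right, this step is a 1,2-shift of hydrogen in a singlet carbene. Reactant and product are isomers, and neither structure carries a formal charge. In the reactant, C3 is drawn with two bonds, one to N4 and one to C5, and it carries no hydrogen. N4 has three bonds, all to carbon: two go to methyl groups and the third goes to C3. C5 is a methylene carbon. Its four bonds go to C3, to one carbon of the cyclopentyl ring, to H5 and to a second hydrogen that has no label. The cyclopentyl ring consists of five saturated carbons, and none of them is labelled. Between reactant and product, H5 leaves C5 and ends on C3: H5-C5 breaks and H5-C3 forms in the same step. The second hydrogen stays on C5. C5-C3 rises to a double bond. N4-C3 is drawn as a single bond on both sides of the arrow. The two methyl groups and the cyclopentyl ring pass into the product unchanged. The product is an enamine: the new carbon-carbon double bond joins C3 and C5, C3 now bears N4 and the former H5, and C5 bears the unnamed hydrogen and the cyclopentyl ring. As drawn, the dimethylamino group and the cyclopentyl ring stand on the same side of that double bond. On geometries from B3LYP-D3(BJ)/def2-SVP throughout: electronic energies in the gas phase, with barriers from the reactant at its lowest located minimum. Between B3LYP-D3(BJ)/def2-SVP and B3LYP-D3(BJ)/def2-TZVP this step's barrier moves by +1.2 kcal/mol: from 31.9 kcal/mol to 33.1 kcal/mol. Of its class 117 steps are computed alike: for them that move has a median of +1.0 kcal/mol, and eight of ten lie between +0.3 kcal/mol and +1.8 kcal/mol: this step lies inside that span. A next step of this class computed alike: its barrier at B3LYP-D3(BJ)/def2-SVP plus the class's median, give or take 0.8 kcal/mol, is what to expect at B3LYP-D3(BJ)/def2-TZVP: it held in eight of ten or more of these steps. For this step too the sum came within the allowance: 32.9 kcal/mol, 0.2 kcal/mol from its barrier at B3LYP-D3(BJ)/def2-TZVP; without the median added the miss is 1.2 kcal/mol; this step is itself among the 117 steps counted.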